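The forecaster could see the drawing of the step and the list of bonds that change, and it could see no number from the calculation. The step as drawn takes two molecules to one ring: `C[CH:6]=[N+:5]=[N-:4].C[C:2](C)=[CH:9]C1CCC1>>C[C@@H:6]1[N:5]=[N:4][C:2](C)(C)[C@H:9]1C1CCC1`. The step drawn here, read from left to right, is a 1,3-dipolar cycloaddition of a diazo compound to an alkene. Partner A is `C[CH:6]=[N+:5]=[N-:4]`, which bears N4, N5 and C6, and partner B is `C[C:2](C)=[CH:9]C1CCC1`, which bears C2 and C9.

Start with what the drawing gives. C6 carries a methyl group and one hydrogen, and N4 is the terminal nitrogen of the diazo unit. On the alkene, C2 carries two methyl groups, while C9 carries one hydrogen and the cyclobutyl ring. Two bonds form, C6-C9 and N4-C2. C9-C2 drops to a single bond, and so does C6-N5. The new five-membered ring holds C6, N5, N4, C2 and C9.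

From these structures the forecaster reasoned that C6 should be the nucleophilic end of the diazo unit and N4 the electrophilic end. It reasoned that an alkene with no withdrawing group should be a poor partner for this diazo compound. The two methyl groups and the cyclobutyl ring would stand close to the forming bonds, and the forecaster expected both points to push the barrier up. The forecaster reasoned that C6-C9 should run ahead, and it expected N4-C2 to lag at the carbon with two methyl groups. The forecaster judged that closing the ring would bring no gain in energy, and it concluded that the transition state would be central.

Now for the computed path. The path has a single stage, and its saddle point has a single imaginary frequency of 453i cm-1. The optimised structure there has a C6-C9 distance of 2.27 Å at the transition state, and the forecast of 2.20 Å for C6-C9 is 0.07 Å shorter than the calculated value and counts as a hit. The other new bond shows an N4-C2 distance of 2.30 Å. The forecast of 2.60 Å for N4-C2 is 0.30 Å longer than the calculated value. For scale, the finished ring has a C6-C9 distance of 1.54 Å at the product end of the path and an N4-C2 distance of 1.51 Å.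

Distances alone leave open how far the bonding has come, so the next thing to read is the bond orders. Bond orders are Wiberg bond orders in the IAO basis and charges are IAO charges, at B3LYP-D3(BJ)/def2-SVP. The new bonds appear as C6-C9 with a bond order of 0.33 at the transition state and N4-C2 with a bond order of 0.27. The bonds inherited from the two partners appear as C9-C2 with a bond order of 1.53, C6-N5 with a bond order of 1.28 and N5-N4 with a bond order of 2.26. C6-C9 stands at 34% of its change in bond order, and N4-C2 stands at 28% of its change in bond order. The pair has a synchronicity of 0.92 at the transition state. The two forming bonds have made 31% of their change in bond order on average at the transition state. The blind forecast that the transition state would be central does not hold: this is an early transition state.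

That leaves the energy, which is what a chemist planning this step wants to see. Here the level is PBE0-D3(BJ)/def2-TZVP//B3LYP-D3(BJ)/def2-SVP in the gas phase, energies are told in electronic energy and a barrier is measured from the complex of the two partners, save where something else is named. Where does the work of reaching the saddle point go? The electronic distortion energy of partner A at B3LYP-D3(BJ)/def2-SVP in the gas phase, 18.8 kcal/mol, is larger than that of partner B, 8.2 kcal/mol. Against that cost stands an electronic interaction energy of -15.1 kcal/mol between the two distorted partners at the transition state at B3LYP-D3(BJ)/def2-SVP in the gas phase. Over the whole step the calculation has a -37.2 kcal/mol reaction energy between the minima at the two ends of the path, in electronic energy at PBE0-D3(BJ)/def2-TZVP//B3LYP-D3(BJ)/def2-SVP in the gas phase. The blind forecast that closing the ring would bring no gain in energy does not hold at this level. One count of the climb comes out as an 11.8 kcal/mol barrier above the separated molecules, in electronic energy at B3LYP-D3(BJ)/def2-SVP in the gas phase. The climb from the complex comes out as a 17.6 kcal/mol barrier above the complex of the two partners, in electronic energy at PBE0-D3(BJ)/def2-TZVP//B3LYP-D3(BJ)/def2-SVP in the gas phase. The blind forecast of 22.0 kcal/mol for the barrier in electronic energy above the complex of the two partners at PBE0-D3(BJ)/def2-TZVP//B3LYP-D3(BJ)/def2-SVP in the gas phase lies 4.4 kcal/mol over the calculated value.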